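`FC(F)[C:3]#[N+:9][S-:8].CCO[CH:1]=[C:7](C)C>>CCO[C@@H:1]1[S:8][N:9]=[C:3](C(F)F)[C:7]1(C)C`

`FC(F)[C:3]#[N+:9][S-:8].C[C:7](C)=[CH:1]C=O>>C[C:7]1(C)[C:3](C(F)F)=[N:9][S:8][C@H:1]1C=O`

The pair shown is made of two reactions of a single class: each time, from left to right as drawn, a 1,3-dipolar cycloaddition of a nitrile sulfide to an alkene.

The ethoxy member and the formyl member share the nitrile sulfide on the left-hand side, which carries a difluoromethyl group on C3 and has the atoms C3, N9 and S8 in a row, with a triple bond C3-N9, a formal positive charge on N9 and a formal negative charge on S8. Each member's second molecule on that side is an alkene with the double bond C7-C1, two methyl groups on C7 and one hydrogen on C1. The right-hand side of each reaction is a single molecule that contains a five-membered ring. In both members that ring holds two new bonds, C3-C7 and S8-C1. C7-C1 drops to a single bond. C3-N9 is a double bond on the right-hand side, and the formal charges on N9 and S8 are gone. The one changed group stands on C1, an atom that gains the new bond to S8: the ethoxy member has an ethoxy group there, joined through its oxygen, and the formyl member a formyl group, joined through its carbon. On the right-hand side the same group stands on C1, now a ring atom next to S8 and C7.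

Right-hand side less left-hand side, taken between the separate, relaxed molecules of the two sides: that is either member's reaction energy; structures are not part of the comparison: reactants and products are those optimised at B3LYP-D3(BJ)/def2-SVP for both levels; the reaction energies compared are electronic ones, for the gas phase; reaction energies are ranked with their signs, the more negative being the lower, and not ranked at 1.0 kcal/mol or less apart. The ethoxy member has a reaction energy of -53.7 kcal/mol at M06-2X/def2-TZVP, the formyl member one of -51.2 kcal/mol: a difference of 2.5 kcal/mol, and the ethoxy member lies lower. For the reaction energy at ωB97M-V/def2-TZVP the calculation returns -59.6 kcal/mol for the ethoxy member and -56.6 kcal/mol for the formyl member: a difference of 3.0 kcal/mol, and the ethoxy member lies lower. On paper, the formyl member's reaction forwards and the ethoxy member's backwards add up to an exchange, whose energy is the formyl member's reaction energy less the ethoxy member's. As the level changes, the ethoxy member's reaction energy shifts by -5.9 kcal/mol, the formyl member's by -5.4 kcal/mol; that takes the difference from +2.5 kcal/mol to +3.0 kcal/mol: a change of 0.5 kcal/mol. From 638 reactions of this class 1,143 pairs were formed and counted: the median sizes are 6.0 kcal/mol for the shift of a reaction energy and 0.4 kcal/mol for the change of a difference; in eight pairs out of ten the change stays at 0.8 kcal/mol or less; of 896 pairs with a lower member at M06-2X/def2-TZVP, that member is still the lower at ωB97M-V/def2-TZVP in 829, the other one in none, and the call is too close in 67; this pair was itself counted for the class. For one more pair from the class, take the difference as it stands at M06-2X/def2-TZVP and use that value at ωB97M-V/def2-TZVP: eight pairs out of ten stay within 0.8 kcal/mol; of the 896 ranked pairs the ranking survives in 829; for a single reaction energy the median shift is 6.0 kcal/mol: at least twice a difference's 0.4 kcal/mol; what is measured is the change of level, not the error of either level. Carried over unchanged, this pair's difference would be off by 0.5 kcal/mol, within the 0.8 kcal/mol allowed; and the ethoxy member keeps the lower reaction energy from M06-2X/def2-TZVP to ωB97M-V/def2-TZVP.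

How often such an estimate holds was counted on some computed cases of the class; for further cases it may hold less often.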